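`COC(=O)O[C:5](=[CH2:3])[CH2:8][S:7][C:1]#[N:9]`

A: On the left, C5 carries the oxygen of a methyl carbonate and two carbon neighbours, the terminal methylene C3 and the methylene C8. C8 bears S7, and S7 bears the cyano group, with C1 joined to N9. The step as drawn: `COC(=O)O[C:5](=[CH2:3])[CH2:8][S:7][C:1]#[N:9]>>COC(=O)O[C:5]([CH2:3][N:9]=[C:1]=[S:7])=[CH2:8]`.

B: Which bonds must change?

A: N9-C3 forms and S7-C8 breaks. C5-C3 drops to a single bond and C1-N9 drops from a triple to a double bond, while C8-C5 and C1-S7 each rise to a double bond. The reacting atoms form a ring of six atoms at the transition state.

B: What kind of step is that?

A: The step drawn here, read from left to right, is a [3,3]-sigmatropic rearrangement of an allylic cyanate or thiocyanate to an isocyanate or isothiocyanate.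

B: What would one expect from the structures alone?

A: The forecaster reasoned that C5 keeps its oxygen and a terminal methylene on both sides. It concluded that the energy of reaction should rest on the bonds exchanged. The forecaster judged the new carbon-nitrogen single bond and the heterocumulene a better arrangement than the weak carbon-sulfur bond and the cyano group, so the step should release energy.

B: And the climb?

A: The long, weak carbon-sulfur bond was expected to help the shift along. The forecaster also reasoned that the oxygen on C5 would make C3 a better nucleophile toward nitrogen, and that this would lower the barrier against a plain allyl case, but that polarity is probably mistaken, as in such shifts nitrogen is usually the nucleophile and the allyl terminus the electrophile.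

B: Then how high is it?

A: Start with the convention: unless something else is named, an energy here is an electronic energy at ωB97M-V/def2-TZVP on geometries from B3LYP-D3(BJ)/def2-SVP in the gas phase and a barrier is counted from the reactant at its lowest located minimum. The calculation gives a 30.1 kcal/mol barrier in electronic energy above the reactant at its lowest located minimum at ωB97M-V/def2-TZVP//B3LYP-D3(BJ)/def2-SVP in the gas phase. The blind forecast of 26.0 kcal/mol for the barrier in electronic energy above the reactant at its lowest located minimum at ωB97M-V/def2-TZVP//B3LYP-D3(BJ)/def2-SVP in the gas phase turned out 4.1 kcal/mol too low.

B: Now bring in the vibrations.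

A: Zero-point energy gives a 29.4 kcal/mol barrier in electronic energy with zero-point energy above the reactant at its lowest located minimum at ωB97M-V/def2-TZVP//B3LYP-D3(BJ)/def2-SVP in the gas phase.

B: What is the enthalpy of activation?

A: It is the heat taken up at constant pressure in passing from the reactant to the transition state. Its value here is a 29.1 kcal/mol barrier in enthalpy above the reactant at its lowest located minimum at ωB97M-V/def2-TZVP//B3LYP-D3(BJ)/def2-SVP in the gas phase.

B: And free energy?

A: The harmonic treatment has a 29.2 kcal/mol barrier in free energy (harmonic, 1 atm) above the reactant at its lowest located minimum at ωB97M-V/def2-TZVP//B3LYP-D3(BJ)/def2-SVP in the gas phase.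

B: With the low modes handled separately?

A: That treatment has a 29.5 kcal/mol barrier in free energy (low modes after Grimme, 1 atm) above the reactant at its lowest located minimum at ωB97M-V/def2-TZVP//B3LYP-D3(BJ)/def2-SVP in the gas phase.

B: What about the standard state?

A: The harmonic route gives a 29.2 kcal/mol barrier in free energy (harmonic, 1 M) above the reactant at its lowest located minimum at ωB97M-V/def2-TZVP//B3LYP-D3(BJ)/def2-SVP in the gas phase. The Grimme route gives a 29.5 kcal/mol barrier in free energy (low modes after Grimme, 1 M) above the reactant at its lowest located minimum at ωB97M-V/def2-TZVP//B3LYP-D3(BJ)/def2-SVP in the gas phase.

B: Where does the step lead?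

A: The path ends with a reaction energy that comes to -3.4 kcal/mol in electronic energy between the minima at the two ends of the path at ωB97M-V/def2-TZVP//B3LYP-D3(BJ)/def2-SVP in the gas phase.

B: And at the geometry level?

A: That level has a reaction energy that comes to -11.4 kcal/mol in electronic energy between the minima at the two ends of the path at B3LYP-D3(BJ)/def2-SVP in the gas phase.

B: And between the separate minima?

A: The step shows a reaction energy that comes to -4.0 kcal/mol in electronic energy between the reactant and the product, each at its lowest located minimum at ωB97M-V/def2-TZVP//B3LYP-D3(BJ)/def2-SVP in the gas phase. The blind forecast of -10.0 kcal/mol for the reaction energy in electronic energy between the reactant and the product, each at its lowest located minimum at ωB97M-V/def2-TZVP//B3LYP-D3(BJ)/def2-SVP in the gas phase turned out 6.0 kcal/mol too low.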